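`O=[S@@:4]1[O:9][CH2:2][CH:3]=[CH:6][C@H:5]1c1ccccc1F>>O=[S:4]=[O:9].Fc1ccccc1/[CH:5]=[CH:6]/[CH:3]=[CH2:2]`

`CC(=O)c1ccc([C@H:5]2[CH:6]=[CH:3][CH2:2][O:9][S@@:4]2=O)cc1>>CC(=O)c1ccc(/[CH:5]=[CH:6]/[CH:3]=[CH2:2])cc1.O=[S:4]=[O:9]`

Read from left to right, both reactions drawn here are of one class: each is a retro-hetero-Diels-Alder loss of sulfur dioxide from a sultine to a diene.

The single change between the two structures is the aryl group on C5: a 2-fluorophenyl group in the 2-fluorophenyl member, a 4-acetylphenyl group in the 4-acetylphenyl member. In the 2-fluorophenyl member the fluorine stands on the benzene ring carbon next to the one bonded to C5. In the 4-acetylphenyl member the acetyl group stands on the benzene ring carbon opposite that one. Each molecule is built on a ring of six atoms, read round as S4, O9, C2, C3, C6 and C5. S4 bears an exocyclic oxygen through a double bond, C2 is a methylene carbon, C3 and C6 are joined by a double bond, and C5 bears one hydrogen and the aryl group. In both members C5-S4 breaks and C2-O9 breaks, and the ring opens at these two places. No new connection is drawn between atoms that were apart. C5-C6 rises to a double bond, C3-C2 rises to a double bond, C6-C3 drops to a single bond, and O9-S4 rises to a double bond. The changed group therefore sits directly on C5, an atom whose bond to S4 breaks. The products are sulfur dioxide, made up of S4, O9 and the exocyclic oxygen, and a diene with the chain C5, C6, C3, C2. This diene carries the aryl group on C5, trans to C3 across C5-C6, and ends in the methylene carbon C2.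

The two barriers have the same kind of zero: the reactant at its lowest located minimum; no lower barrier is named where the two lie within 1.0 kcal/mol; the energies in both media rest on the geometries optimised in the gas phase; the barriers are given in electronic energy, all of them at B3LYP-D3(BJ)/def2-SVP.

The 2-fluorophenyl member comes to a barrier of 18.3 kcal/mol in the gas phase, the 4-acetylphenyl member to one of 17.3 kcal/mol: 1.0 kcal/mol apart, and so too close to call.

The barriers in a conductor-like polarizable continuum model of acetonitrile are 19.0 kcal/mol for the 2-fluorophenyl member and 17.8 kcal/mol for the 4-acetylphenyl member; between the two lies a gap of 1.2 kcal/mol, the 4-acetylphenyl member being the lower.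

Set against the gas phase, the conductor-like model of acetonitrile moves the 2-fluorophenyl member's barrier by +0.7 kcal/mol and the 4-acetylphenyl member's by +0.5 kcal/mol; the gap between the two, counted as the 4-acetylphenyl member's barrier less the 2-fluorophenyl member's, changes from -1.0 kcal/mol to -1.2 kcal/mol, by 0.2 kcal/mol.

Taking the counted pairs of the class together, 289 pairs of 249 reactions, a single barrier moves by a median of 0.5 kcal/mol, the gap of a pair by a median of 0.4 kcal/mol, signs left aside; eight of ten gaps stay within 0.9 kcal/mol; where the gap is called in the gas phase, in 148 pairs, the order holds in the conductor-like model of acetonitrile in 124, turns in none and is too close to call in 24; this pair is one of those counted.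

For a further pair of this class, the estimate of the gap in the conductor-like model of acetonitrile is the gap in the gas phase, to within 0.9 kcal/mol in eight cases of ten; a barrier by itself moves by 0.5 kcal/mol in the median, more than a gap (0.4 kcal/mol) but less than twice as far; the 0.9 kcal/mol comes from the spread of the gaps' moves and says nothing of the error of the continuum model.

Worked on this pair: a move of 0.2 kcal/mol, within the allowance of 0.9 kcal/mol; the order of the two is too close to call in the gas phase and called in the conductor-like model of acetonitrile, with the 4-acetylphenyl member the lower.

How often such an estimate holds was counted on some computed cases of the class; for further cases it may hold less often.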